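Take the ethoxy member as drawn, class: `CCO/[C:7]([C:6](CC)=[O:1])=[C:4](\C)[O:5][SiH3:8]>>CCO/[C:7](=[C:6](\CC)[O:1][SiH3:8])[C:4](C)=[O:5]`. What sits where? O5 carries the silyl group, Si8, and O5 is bound to C4, which also bears a methyl group. C6 bears an ethyl group and the carbonyl oxygen O1. C7 is bonded to both C4 and C6, and here it carries the ethoxy group. The other member is `CC[C:6](=[O:1])/[C:7](c1cccnc1)=[C:4](/C)[O:5][SiH3:8]`: in that place its C7 carries a 3-pyridyl group. Nothing else differs.

Now read the arrows you would draw. The silyl group moves from one oxygen to the other: O1-Si8 forms and O5-Si8 breaks. In the same step C4-O5 rises to a double bond, O1-C6 drops to a single bond, C6-C7 rises to a double bond and C7-C4 drops to a single bond. So where is the varied group? It stands on C7, two bonds from O1 and two bonds from O5, on an atom that gains no bond to silicon and loses none.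

What would you guess from these structures alone? The forecaster reasoned that an ethoxy group on C7 would push electron density into the backbone and make O1 a better partner for silicon. The 3-pyridyl ring was expected to withdraw density from the backbone and to give the transition state no such support. The forecaster expected some twisting of the flat ring as well, at a cost to that member. The forecaster concluded that the ethoxy member would have the lower barrier, and it guessed a definite size for the gap.

Barriers are counted from the reactant at its lowest located minimum; unless something else is named they are given in electronic energy, in the gas phase, at ωB97M-V/def2-TZVP//B3LYP-D3(BJ)/def2-SVP. The blind forecast that the ethoxy member would have the lower barrier does not hold: the barrier in electronic energy above the reactant at its lowest located minimum at ωB97M-V/def2-TZVP//B3LYP-D3(BJ)/def2-SVP in the gas phase for the 3-pyridyl member, 4.9 kcal/mol, is lower than that for the ethoxy member, 6.4 kcal/mol. On the size of the gap, the blind forecast of 2.5 kcal/mol for the gap by which the ethoxy member would lie below the other, both barriers taken in electronic energy above the reactant at its lowest located minimum at ωB97M-V/def2-TZVP//B3LYP-D3(BJ)/def2-SVP in the gas phase, came out 4.0 kcal/mol too large. Put the ethoxy group on C7 in place of the 3-pyridyl group, and the barrier in electronic energy above the reactant at its lowest located minimum at ωB97M-V/def2-TZVP//B3LYP-D3(BJ)/def2-SVP in the gas phase of the ethoxy member lies 1.5 kcal/mol above that of the 3-pyridyl member.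

What do the two transition states look like? Take O1-Si8, the bond that forms, then O5-Si8, the bond that breaks, and ask of each how far it has come. By bond order is meant the Wiberg bond order in the IAO basis, at B3LYP-D3(BJ)/def2-SVP. Set the two members side by side: the two members are about the same in the mean share of their change in bond order that the two forming and breaking bonds have made, the share of its change in bond order that O1-Si8 has made, the share of its change in bond order that O5-Si8 has made and the synchronicity, all at the transition state.

Where does each saddle point stand on the path between its two ends? The transition state is central in both members.

And where does the step end, once the silyl group sits on O1? The reaction energy in electronic energy between the separate, relaxed molecules of the two sides at ωB97M-V/def2-TZVP//B3LYP-D3(BJ)/def2-SVP in the gas phase for the 3-pyridyl member, 0.2 kcal/mol, and that for the ethoxy member, 0.1 kcal/mol, are about the same.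

One last look, at the level that supplied the geometries: the barrier in electronic energy above the reactant at its lowest located minimum at B3LYP-D3(BJ)/def2-SVP in the gas phase for the ethoxy member, 6.0 kcal/mol, is higher than that for the 3-pyridyl member, 4.8 kcal/mol.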